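Which bonds change in `C=C/[CH:8]=[CH:1]\[CH:9]=[C:3](\OC)[CH2:7]C(F)(F)F>>C=C[CH2:8]/[CH:1]=[CH:9]\[C:3](OC)=[CH:7]\C(F)(F)F`, and what does each reacting atom bear on either side of the step?

H7-C8 has to form and H7-C7 has to break. As drawn, from left to right, this step is a [1,5]-sigmatropic hydrogen shift.

The reactant is an open-chain triene. Its three double bonds stand in one conjugated row: the terminal vinyl group, C8-C1 and C9-C3. The reacting stretch is the row of five carbon atoms C7, C3, C9, C1 and C8. C7 is a methylene carbon: it bears H7, a second hydrogen and the trifluoromethyl group, and it is bonded to C3. C3 bears the methoxy group and no hydrogen. C9 and C1 bear one hydrogen each and are joined by a single bond. C8 bears one hydrogen and the vinyl group. As drawn, the vinyl group and C9 lie on the same side of the C8-C1 double bond, and C1 and C7 lie on the same side of the C9-C3 double bond.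

H7 passes from C7, at one end of the stretch, to C8, at the other. In the same step, C7-C3 rises to a double bond, C3-C9 drops to a single bond, C9-C1 rises to a double bond and C1-C8 drops to a single bond.

The new double bonds of the product, C7-C3 and C9-C1, are conjugated through C3-C9, and the methylene carbon C8 now separates them from the vinyl group. C8 bears the former H7, its other hydrogen and the vinyl group, and C7 bears one hydrogen and the trifluoromethyl group. As drawn, C8 and C3 lie on the same side of the C9-C1 double bond, and the methoxy and trifluoromethyl groups lie on the same side of the C7-C3 double bond.

In this class one molecule passes through the saddle point; level, geometries and harmonic frequencies: B3LYP-D3(BJ)/def2-SVP, gas phase; both barriers count from the reactant at its lowest located minimum. The energy that vibrations keep at absolute zero, the zero-point energy, differs between starting point and saddle point: that difference is added. The barrier goes from 43.2 kcal/mol in electronic energy to 39.5 kcal/mol with zero-point energy: by -3.7 kcal/mol. Over 610 counted reactions of the class: a median of -3.0 kcal/mol, -3.5 kcal/mol to -2.4 kcal/mol for four in five. Taking 3.0 kcal/mol off the electronic barrier of each of these reactions gave the one with zero-point energy to within 0.6 kcal/mol in at least four cases in five: the margin to keep. For this reaction the median correction gives 40.2 kcal/mol, the computed barrier 39.5 kcal/mol: a gap of 0.7 kcal/mol, outside the margin.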